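Which bonds have to be made and broken in `Fc1cccc([C:3]#[N+:5][S-:2])c1.CS[CH:7]=[CH2:4]>>CS[C@@H:7]1[C:3](c2cccc(F)c2)=[N:5][S:2][CH2:4]1`? Two bonds form, C3-C7 and S2-C4, and no atom leaves its partner.

The step drawn here, read from left to right, is a 1,3-dipolar cycloaddition of a nitrile sulfide to an alkene.

What are the two molecules? In the nitrile sulfide, C3 is joined to N5 by a triple bond and bears a phenyl ring with a fluorine meta to that link. N5 carries the formal positive charge, and S2, at the end of the chain, carries the formal negative charge. In the alkene, C7 and C4 are joined by a double bond. C7 bears one hydrogen and a methylsulfanyl group, and C4 is a methylene end.

Which end meets which? S2 bonds to the methylene end C4, and C3 bonds to C7, the carbon with the methylsulfanyl group.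

What becomes of the old multiple bonds? C7-C4 drops to a single bond. C3-N5 is drawn as a triple bond in the reactant and as a double bond in the product.

What does the product look like? It is a neutral five-membered ring of C3, N5, S2, C4 and C7, and C7 is drawn as a stereocentre.

Barriers are told in electronic energy, at B3LYP-D3(BJ)/def2-SVP; no structure was relaxed in a solvent model: each such model acts on the gas-phase geometries as they are; as its zero a barrier has the separated molecules.

From the gas phase to a conductor-like polarizable continuum model of toluene this step's barrier goes from 5.8 kcal/mol to 7.7 kcal/mol, a shift of +1.9 kcal/mol with the change of medium.

With 570 steps of this class counted, a median shift of +1.4 kcal/mol is found, and a span of +0.9 kcal/mol to +2.3 kcal/mol for eight of ten; this step is one of the counted; it lies within that span.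

With a further step of the class in view, add 1.4 kcal/mol to the value in the gas phase, and the result estimates that step's barrier in the conductor-like model of toluene; the margin that goes with the estimate is 0.9 kcal/mol (so far does the span reach from its median); what the margin covers is the shift's spread among the counted steps, not a model's error; more than half of the median shift is margin here (0.9 kcal/mol of 1.4 kcal/mol): the direction carries to a further step, the size much less so.

With this step's own numbers the rule reads 5.8 kcal/mol plus 1.4 kcal/mol, or 7.2 kcal/mol; the barrier computed in the conductor-like model of toluene is 7.7 kcal/mol; the gap, 0.5 kcal/mol, lies inside the margin; with nothing added the gap would be 1.9 kcal/mol.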